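Which bonds change in this step, and what can its barrier tell me about a next step of the same class?

Start with the drawing, and with what stands on the reacting atoms: `Fc1ccccc1-c1cccc([C:3]2=[CH:9][C:7](=[O:5])[C:6](=[O:4])[O:8]2)c1>>Fc1ccccc1-c1cccc([C:3]([CH:9]=[C:7]=[O:5])=[O:8])c1.[C-:6]#[O+:4]`. The step drawn here, read from left to right, is a loss of carbon monoxide from a furan-2,3-dione to an alpha-oxoketene.

The reactant `[O:5]=[C:7]1[CH:9]=[C:3](c2cccc(-c3ccccc3F)c2)[O:8][C:6]1=[O:4]` holds a ring of five atoms, and you can walk round it: C3, C9, C7, C6, O8, and back to C3. C3 carries the aryl substituent, a benzene ring that bears, meta to C3, a second benzene ring with a fluorine ortho to the link between the two. C9 is the neighbour of C3, joined to it by a double bond, and it carries one hydrogen. C7 holds the ketone oxygen O5. C6 holds the carbonyl oxygen O4 and stands between C7 and the ring oxygen O8, so C6 and C7 are two adjacent carbonyl carbons.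

Now the changes. Two bonds break, O8-C6 and C6-C7, and these are the two bonds that hold C6 in the ring. C6 leaves with O4 as carbon monoxide, `[C-:6]#[O+:4]`, where C6-O4 is drawn as a triple bond, with a formal negative charge on C6 and a formal positive charge on O4. O8 stays on C3, and O8-C3 rises to a double bond. C9-C3 drops to a single bond, and C7-C9 rises to a double bond. The other product, `[O:5]=[C:7]=[CH:9][C:3](=[O:8])c1cccc(-c2ccccc2F)c1`, is an open chain: C3 is now a ketone carbon bearing the aryl group, and C7 now carries two double bonds, one to C9 and one to O5.

The geometries come from B3LYP-D3(BJ)/def2-SVP; the barriers, electronic energies in the gas phase, count from the reactant at its lowest located minimum. From B3LYP/def2-SVP to B3LYP-D3(BJ)/def2-SVP this step's barrier goes from 28.7 kcal/mol to 28.5 kcal/mol: by -0.2 kcal/mol. Over 219 steps of the class, computed alike, that change has a median of -0.5 kcal/mol; its middle eight tenths run from -1.0 kcal/mol to -0.2 kcal/mol: this step lies at the upper edge of that span. The class's median move, -0.5 kcal/mol, is small: what counts on a next step of this class computed alike is the allowance: the barrier at B3LYP/def2-SVP with the median added came within 0.5 kcal/mol of the barrier at B3LYP-D3(BJ)/def2-SVP in eight of ten or more of these steps. For this step the sum is 28.2 kcal/mol and the barrier at B3LYP-D3(BJ)/def2-SVP 28.5 kcal/mol: 0.3 kcal/mol apart, within the allowance.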